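How high is the barrier to carrying the benzene ring through the plane of its neighbour? The answer starts from the drawing, `C1(CCCCC1)[NH:7][c:8]1[c:1]([n:2]c2n1cccn2)-[c:5]1[cH:6]cc(c[c:9]1[CH3:3])Br`. A benzene ring with a bromine opposite C5 is joined through C5-C1 to the five-membered ring of a fused bicycle, whose other ring has six members. A cyclohexylamino group hangs from the five-membered ring. H3 is one methyl hydrogen, and H7 is the hydrogen on the amino nitrogen. No bond forms or breaks: this is a biaryl-type turn through the plane. Next to the axis, C9 bears a methyl group, C6 bears a hydrogen, C8 bears a nitrogen substituent and N2 is bare. In the flat form C9 lines up with N2, and C6 with C8. The forecast comes next, and the calculation follows it. The source of the energies and coordinates is OrbMol v2, a neural network potential.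

The forecaster, who had only the drawing and the motion, began with the link between the rings: conjugation favoured flatness, though weakly, and crowding opposed it on both sides, eased somewhat by the wide exterior angles of the five-membered ring. In the flat form at issue the methyl group sat against the lone pair of N2, which the forecaster judged the gentler pairing, a mild contact softened by a weak attraction between the methyl hydrogens and that nitrogen. The hydrogen on C6 faced the amino nitrogen, and the forecaster reasoned that the amine could swing its cyclohexyl group and H7 aside, leaving a tolerable contact that was still not free. The opposite flat form, with methyl against amine, seemed far worse, which made this passage the easy route. The forecaster pictured a clearly twisted start, with the methyl forcing the rings out of plane and H7 perhaps leaning toward the benzene face for a weak attraction to its electrons. Flattening gave up that attraction and added strain while regaining conjugation, and on that balance the forecaster settled on a modest barrier.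

Gas-phase electronic energy is meant, measured from the starting minimum, save where noted. The path makes a climb of 4.8 kcal/mol in electronic energy to the saddle point. The path started from a single starting conformer. The guess for the barrier in electronic energy, 4.0 kcal/mol, ended up 0.8 kcal/mol too low. The same saddle point stands behind a barrier of 6.1 kcal/mol in free energy at 298 K, Grimme's treatment of low modes. The end lies 2.1 kcal/mol above the start in electronic energy, and the free energy of the step at 298 K comes to 2.0 kcal/mol. The potential approximates ωB97M-V in def2-TZVPD. The path also offers a barrier of 2.7 kcal/mol in electronic energy for the way back.

The geometry comes next. At the transition state the twist about C5-C1 comes to 3°; it is about 55° in the first minimum and about 70° in the second minimum. The guess for the twist at the start, 50°, lay about 5° too narrow. The dihedral angle C9-C5-C1-C8 measures 176° at the saddle point. At the saddle point, where C9 meets N2, H3···N2 is down to 2.52 Å. Where C6 passes C8, H6···H7 closes to 1.96 Å at the saddle. C5-C1 is 1.47 Å in the first minimum, 1.48 Å at the saddle point and 1.48 Å in the second minimum. The angle C6-C5-C1 moves from 119° through 119° in the transition state to 121°. Only this passage was computed, not the one that brings C9 past C8.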